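`CC(C)(C)[N:9]=[N+:1]=[N-:4].COC[CH:5]=[CH2:8]>>COC[C@H:5]1[N:9](C(C)(C)C)[N:1]=[N:4][CH2:8]1`

`Cc1ccc([N:9]=[N+:1]=[N-:4])cc1.COC[CH:5]=[CH2:8]>>COC[C@H:5]1[N:9](c2ccc(C)cc2)[N:1]=[N:4][CH2:8]1`

Each of the two reactions drawn here, read from left to right, is a 1,3-dipolar cycloaddition of an azide to an alkene.

One group separates the tert-butyl member from the 4-methylphenyl member, and it is the group on N9. In the tert-butyl member, N9 is attached to a tertiary carbon carrying three methyl groups. In the 4-methylphenyl member, N9 is attached directly to a benzene ring, with a methyl group at the ring position opposite. N9 is a reacting atom, the end of a new bond, which puts the changed group right on the reaction site, with no atom in between.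

Everything else in the drawings is common to both. The azide is a chain of three nitrogens: N9 carries the group, N1 sits in the middle with a formal plus charge, and N4 is the free end with a formal minus charge. The partner is allyl methyl ether. C5 is its internal alkene carbon, bearing the methoxymethyl group, and C8 is its terminal methylene carbon.

Two bonds form: N9-C5 and N4-C8. C5-C8 drops to a single bond, and N9-N1 drops to a single bond. Each product is a triazoline, a five-membered ring running N9, N1, N4, C8, C5, with a double bond between N1 and N4. The methoxymethyl group stays on C5, now a stereocentre as drawn.

Gaps of 1.0 kcal/mol or less are left uncalled; the kind of energy and the medium stay the same throughout: electronic energy, in the gas phase; one set of geometries, from B3LYP-D3(BJ)/def2-SVP, serves both levels; a barrier means, for both members, the height above the separated molecules.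

The tert-butyl member comes to a barrier of 12.3 kcal/mol at B3LYP-D3(BJ)/def2-SVP, the 4-methylphenyl member to one of 11.5 kcal/mol; with 0.8 kcal/mol between the two, the barriers are too close to call.

The barriers at B3LYP-D3(BJ)/def2-TZVP are 17.5 kcal/mol for the tert-butyl member and 15.9 kcal/mol for the 4-methylphenyl member; the gap is 1.6 kcal/mol, and the lower barrier is the 4-methylphenyl member's.

Between B3LYP-D3(BJ)/def2-SVP and B3LYP-D3(BJ)/def2-TZVP the two barriers move by +5.2 kcal/mol (the tert-butyl member) and +4.4 kcal/mol (the 4-methylphenyl member); with its sign, as the 4-methylphenyl member's barrier less the tert-butyl member's, the gap reads -0.8 kcal/mol and then -1.6 kcal/mol: a move of 0.8 kcal/mol.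

Among 648 counted pairs that 640 reactions of the class form, 4.1 kcal/mol is the median size of a barrier's move and 0.5 kcal/mol that of a gap's; eight of ten gaps move by 1.0 kcal/mol or less; among the 382 pairs with a called gap at B3LYP-D3(BJ)/def2-SVP the order is the same at B3LYP-D3(BJ)/def2-TZVP for 316, the other way round for none and too close to call for 66; this pair is one of those counted.

For a further pair of this class, what the gap is at B3LYP-D3(BJ)/def2-SVP serves as the estimate at B3LYP-D3(BJ)/def2-TZVP, and eight of ten stay within 1.0 kcal/mol of that; against a gap's 0.5 kcal/mol, a barrier's own median move is 4.1 kcal/mol: twice as much or more; these numbers are on the change of level alone, not on how true either level is.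

The gap of this pair moves by 0.8 kcal/mol, which lies within the 1.0 kcal/mol that covers eight cases of ten; and an order that cannot be called at B3LYP-D3(BJ)/def2-SVP is called at B3LYP-D3(BJ)/def2-TZVP: the lower barrier is the 4-methylphenyl member's.

How often such an estimate holds was counted on some computed cases of the class; for further cases it may hold less often.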